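The furan ring of `CC[c:3]1[cH:1][cH:9][cH:7]o1` carries its ethyl group on C3, right beside the ring oxygen. C7 stands on the other side of that oxygen and bears one hydrogen, and C1 and C9 lie between them at the far side of the ring, each with one hydrogen. The partner `[CH2:6]=[CH2:4]` bears two hydrogens on each of C4 and C6. Two new bonds form, C3-C6 and C7-C4, and they join the ends of the ethylene to the two carbons flanking the oxygen. C6-C4 drops to a single bond, as do C3-C1 and C9-C7, while C1-C9 rises to a double bond. The reacting atoms C3, C1, C9, C7, C4 and C6 form a ring of six atoms at the transition state. The product `CC[C@:3]12[CH:1]=[CH:9][C@H:7]([CH2:4][CH2:6]1)O2` is a bicycle with the oxygen as a bridge, and C3 keeps the ethyl group at a bridgehead. The step drawn here, read from left to right, is a Diels-Alder reaction.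

The forecaster reasoned that the furan ring would have to sacrifice its ring stabilization in the transition state. It reasoned that ethylene would offer no activation to ease the climb. The ethyl group on C3 was thought to raise the barrier slightly at the forming C3-C6 bond. For the product, the forecaster argued that trading two pi bonds for two sigma bonds should release energy. It reasoned that the lost ring stabilization and the bicyclic skeleton should eat up much of that gain. The ethyl-bearing bridgehead should trim that gain a little further.

Energies are given in electronic energy at ωB97M-V/def2-TZVP//B3LYP-D3(BJ)/def2-SVP in the gas phase, unless something else is named, and a barrier is counted from the separated molecules. For this saddle point the calculation gives a barrier of 22.7 kcal/mol in electronic energy above the separated molecules at ωB97M-V/def2-TZVP//B3LYP-D3(BJ)/def2-SVP in the gas phase. As for the height of the saddle point, the blind forecast of 30.0 kcal/mol for the barrier in electronic energy above the separated molecules at ωB97M-V/def2-TZVP//B3LYP-D3(BJ)/def2-SVP in the gas phase lies 7.3 kcal/mol over the calculated value. The balance between reactants and product comes out as a reaction energy of -15.8 kcal/mol in electronic energy between the separate, relaxed molecules of the two sides at ωB97M-V/def2-TZVP//B3LYP-D3(BJ)/def2-SVP in the gas phase. The blind forecast of -15.0 kcal/mol for the reaction energy in electronic energy between the separate, relaxed molecules of the two sides at ωB97M-V/def2-TZVP//B3LYP-D3(BJ)/def2-SVP in the gas phase lies 0.8 kcal/mol over the calculated value and counts as a hit.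

The one saddle point can now be quoted in other kinds of energy. Starting from the bare electronic energy, going from electronic energy to electronic energy with zero-point energy at B3LYP-D3(BJ)/def2-SVP in the gas phase raises the barrier, counted from the separated molecules, by 1.9 kcal/mol. The step then has a barrier of 24.5 kcal/mol in electronic energy with zero-point energy above the separated molecules at ωB97M-V/def2-TZVP//B3LYP-D3(BJ)/def2-SVP in the gas phase. For enthalpy, going from electronic energy to enthalpy at B3LYP-D3(BJ)/def2-SVP in the gas phase moves the barrier, counted from the separated molecules, by 0.7 kcal/mol, which counts as about the same. The corresponding figure is a barrier of 23.3 kcal/mol in enthalpy above the separated molecules at ωB97M-V/def2-TZVP//B3LYP-D3(BJ)/def2-SVP in the gas phase.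

The free energy of activation is the Gibbs free energy difference between the transition state and the separated molecules at a stated temperature and standard state, the quantity that rate theory places in the exponent. In the harmonic treatment, going from electronic energy to free energy (harmonic, 1 atm) at B3LYP-D3(BJ)/def2-SVP in the gas phase raises the barrier, counted from the separated molecules, by 13.5 kcal/mol. The saddle point then carries a barrier of 36.2 kcal/mol in free energy (harmonic, 1 atm) above the separated molecules at ωB97M-V/def2-TZVP//B3LYP-D3(BJ)/def2-SVP in the gas phase. Treating the low modes after Grimme gives a barrier of 36.1 kcal/mol in free energy (low modes after Grimme, 1 atm) above the separated molecules at ωB97M-V/def2-TZVP//B3LYP-D3(BJ)/def2-SVP in the gas phase. For the standard state, going from electronic energy to free energy (harmonic, 1 M) at B3LYP-D3(BJ)/def2-SVP in the gas phase raises the barrier, counted from the separated molecules, by 11.6 kcal/mol. The two treatments of the vibrations then stand at a barrier of 34.3 kcal/mol in free energy (harmonic, 1 M) above the separated molecules at ωB97M-V/def2-TZVP//B3LYP-D3(BJ)/def2-SVP in the gas phase and a barrier of 34.3 kcal/mol in free energy (low modes after Grimme, 1 M) above the separated molecules at ωB97M-V/def2-TZVP//B3LYP-D3(BJ)/def2-SVP in the gas phase.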